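`COc1ccc(-c2cc[c:9](-[c:2]3[n:6][o:1][c:7](=O)[o:5]3)o2)cc1`

Let us look at what is on the board. A furan carries a para-methoxyphenyl group on one carbon next to its ring oxygen. On the other such carbon it carries a five-membered ring with a carbonyl group. In that ring C2 sits on the furan carbon C9 and has N6 and O5 as neighbours. N6 is joined to O1, and both O1 and O5 sit on the carbonyl carbon C7. Here is the step: `COc1ccc(-c2cc[c:9](-[c:2]3[n:6][o:1][c:7](=O)[o:5]3)o2)cc1>>COc1ccc(-c2cc[c:9]([N:6]=[C:2]=[O:5])o2)cc1.O=[C:7]=[O:1]`. The step drawn here, read from left to right, is a loss of carbon dioxide from a dioxazolone to an isocyanate (the Lossen type).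

Reading the two sides against each other, C9-N6 forms, C9-C2 breaks, N6-O1 breaks and C7-O5 breaks. So C9 ends up on N6, while O1 and the carbonyl oxygen leave with C7 as carbon dioxide, and O5 stays on C2.

How hard should that be? The forecaster reasoned that the weak nitrogen-oxygen bond would act as the trigger. It thought the furyl group should migrate readily to an electron-deficient nitrogen. It expected the three breaking bonds to cost something before any driving force came through. For the overall energy, one would expect carbon dioxide and a conjugated isocyanate to pay for the ring. The forecaster reasoned that the new carbon-nitrogen bond and the cumulated double bonds would repay the lost carbon-carbon bond.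

Now we need numbers. What follows is electronic energy at ωB97M-V/def2-TZVP on geometries from B3LYP-D3(BJ)/def2-SVP in the gas phase, with each barrier counted from the reactant at its lowest located minimum, wherever nothing else is named. The climb to the saddle point comes out as a 43.3 kcal/mol barrier in electronic energy above the reactant at its lowest located minimum at ωB97M-V/def2-TZVP//B3LYP-D3(BJ)/def2-SVP in the gas phase. The blind forecast of 32.0 kcal/mol for the barrier in electronic energy above the reactant at its lowest located minimum at ωB97M-V/def2-TZVP//B3LYP-D3(BJ)/def2-SVP in the gas phase turned out 11.3 kcal/mol too low.

Let us go through the kinds of energy one at a time. Zero-point energy brings us to a 40.5 kcal/mol barrier in electronic energy with zero-point energy above the reactant at its lowest located minimum at ωB97M-V/def2-TZVP//B3LYP-D3(BJ)/def2-SVP in the gas phase. Enthalpy comes next, with a 41.1 kcal/mol barrier in enthalpy above the reactant at its lowest located minimum at ωB97M-V/def2-TZVP//B3LYP-D3(BJ)/def2-SVP in the gas phase. Then we write down a 39.6 kcal/mol barrier in free energy (harmonic, 1 atm) above the reactant at its lowest located minimum at ωB97M-V/def2-TZVP//B3LYP-D3(BJ)/def2-SVP in the gas phase. Put as a shift, going from electronic energy to free energy (harmonic, 1 atm) at B3LYP-D3(BJ)/def2-SVP in the gas phase lowers the barrier, counted from the reactant at its lowest located minimum, by 3.7 kcal/mol. The low modes take their turn in a 39.8 kcal/mol barrier in free energy (low modes after Grimme, 1 atm) above the reactant at its lowest located minimum at ωB97M-V/def2-TZVP//B3LYP-D3(BJ)/def2-SVP in the gas phase.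

A standard state is the reference pressure or concentration at which each species is taken to stand when its free energy is quoted. With the molar standard state we have a 39.6 kcal/mol barrier in free energy (harmonic, 1 M) above the reactant at its lowest located minimum at ωB97M-V/def2-TZVP//B3LYP-D3(BJ)/def2-SVP in the gas phase and a 39.8 kcal/mol barrier in free energy (low modes after Grimme, 1 M) above the reactant at its lowest located minimum at ωB97M-V/def2-TZVP//B3LYP-D3(BJ)/def2-SVP in the gas phase.

Now the starting point of the count. The minimum at the reactant end of the path is a zero of its own, and from it we have a 42.6 kcal/mol barrier in electronic energy above the minimum at the reactant end of the path at ωB97M-V/def2-TZVP//B3LYP-D3(BJ)/def2-SVP in the gas phase.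

That leaves the question of where the step leads. We find a -39.0 kcal/mol reaction energy in electronic energy between the separate, relaxed molecules of the two sides at ωB97M-V/def2-TZVP//B3LYP-D3(BJ)/def2-SVP in the gas phase. The blind forecast of -45.0 kcal/mol for the reaction energy in electronic energy between the separate, relaxed molecules of the two sides at ωB97M-V/def2-TZVP//B3LYP-D3(BJ)/def2-SVP in the gas phase turned out 6.0 kcal/mol too low. The path shows a -42.3 kcal/mol reaction energy in electronic energy between the minima at the two ends of the path at ωB97M-V/def2-TZVP//B3LYP-D3(BJ)/def2-SVP in the gas phase. The calculation gives a -46.7 kcal/mol reaction energy in electronic energy between the minima at the two ends of the path at B3LYP-D3(BJ)/def2-SVP in the gas phase.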